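Which bonds are new and which are gone in the step drawn here, and what sits at its reacting atoms?

In `CN(C)[C:5]([O:9][CH2:2][C:7](c1ccccn1)=[CH2:8])=[S:4]>>CN(C)[C:5](=[O:9])[S:4][CH2:8][C:7](c1ccccn1)=[CH2:2]`, a dimethylamino group sits on C5, the carbon that joins the reacting atoms S4 and O9, and a pyridine ring, attached through the ring carbon beside its nitrogen, sits on C7, the carbon between C2 and C8. As drawn, from left to right, this step is a [3,3] rearrangement of an O-allylic thiono compound to the S-allylic thiolo compound, drawn as one step.

The reactant is `[CH2:8]=[C:7]([CH2:2][O:9][C:5](=[S:4])N(C)C)c1ccccn1`. Its C5 has three partners: the nitrogen of the dimethylamino group, S4 through a double bond, and O9 through a single bond. S4 is a terminal sulfur with C5 as its one partner. O9 links C5 to the methylene carbon C2, and C2 is bonded to C7. C7 carries a double bond to C8, a terminal methylene carbon. C2 and C8 each bear two hydrogens and no other group. The atoms S4, C5, O9, C2, C7 and C8 form an open chain of six atoms, with S4 and C8 at its two ends.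

The product is `[CH2:2]=[C:7]([CH2:8][S:4][C:5](=[O:9])N(C)C)c1ccccn1`, a carbonyl compound at C5 in which sulfur is the link to the carbon chain and O9 is a terminal oxygen. The new bond is S4-C8, and the bond that is gone is O9-C2. C5-O9 rises to a double bond, and S4-C5 drops to a single bond. C2-C7 rises to a double bond, which makes C2 the terminal methylene carbon of the product, and C7-C8 drops to a single bond.

One set of geometries, optimised at B3LYP-D3(BJ)/def2-SVP, serves both levels; by reaction energy is meant the difference between the reactant and the product, each at its lowest located minimum; the comparison is of electronic energies in the gas phase. This step's reaction energy is -11.0 kcal/mol at B3LYP-D3(BJ)/def2-SVP and -13.7 kcal/mol at B3LYP-D3(BJ)/def2-TZVP, a shift of -2.7 kcal/mol. Over 367 counted steps of this class, the shift has a median of -2.3 kcal/mol, eight of ten from -2.7 kcal/mol to -1.8 kcal/mol; this step is among those counted and lies at the lower end of that span. On a further step of the class, the estimate of the reaction energy at B3LYP-D3(BJ)/def2-TZVP is the value at B3LYP-D3(BJ)/def2-SVP less 2.3 kcal/mol, with a margin of 0.5 kcal/mol, as far as that span reaches from the median; it is the shift's spread that the margin measures: how near either level comes to the true value is another matter. Worked on this step, -11.0 kcal/mol less 2.3 kcal/mol makes -13.3 kcal/mol; the calculation at B3LYP-D3(BJ)/def2-TZVP has -13.7 kcal/mol, a gap of 0.4 kcal/mol, inside the margin; if the 2.3 kcal/mol is left out, the gap comes to 2.7 kcal/mol.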